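Two bonds have to be made in `CS/[CH:6]=[CH:8]/[CH:3]=[CH2:9].N#Cc1cccc([CH:1]=[O:4])c1>>CS[C@H:6]1[CH:8]=[CH:3][CH2:9][C@@H:1](c2cccc(C#N)c2)[O:4]1`: C9-C1 forms between the methylene end of the diene and the aldehyde carbon, and C6-O4 forms between the sulfur-bearing end of the diene and the aldehyde oxygen. C1-O4 drops to a single bond, C9-C3 and C8-C6 each drop to a single bond, and C3-C8 rises to a double bond. The drawn product carries a six-membered ring with O4 in it, the methylthio group on C6 and the cyanophenyl group on C1. The step drawn here, read from left to right, is a hetero-Diels-Alder reaction of a diene with a heterodienophile. The saddle point of the calculation is endo, and the reacting atoms in it form a ring of six atoms.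

This one saddle point can be quoted as several numbers, each of them correct. How high is it? From which point is it counted? What becomes of the number when the structures stay and the level of theory changes?

Unless something else is named, barriers are counted from the separated molecules and given in electronic energy, in the gas phase, at ωB97M-V/def2-TZVP//B3LYP-D3(BJ)/def2-SVP. For this saddle point the calculation arrives at an 18.2 kcal/mol barrier above the separated molecules, in electronic energy at ωB97M-V/def2-TZVP//B3LYP-D3(BJ)/def2-SVP in the gas phase.

The two partners also form a complex, the minimum at the reactant end of the path, and that minimum is a starting point of its own. Taken from there, the same saddle point carries a 23.0 kcal/mol barrier above the complex of the two partners, in electronic energy at ωB97M-V/def2-TZVP//B3LYP-D3(BJ)/def2-SVP in the gas phase. The distance between the two zeros can be read at the level that produced the geometries. Counted from the complex of the two partners the barrier in electronic energy at B3LYP-D3(BJ)/def2-SVP in the gas phase is 7.6 kcal/mol higher than counted from the separated molecules. One caution: in a basis of this size each partner borrows the other's basis functions once the two are close, which lowers the complex and the transition state by a few kcal/mol against the separated molecules (basis-set superposition).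

Now the structures stay fixed and the level of theory is varied. Keeping the structures of the saddle point and of the minima on both sides as B3LYP-D3(BJ)/def2-SVP gave them, the barrier in electronic energy above the separated molecules in the gas phase is 13.5 kcal/mol at B3LYP-D3(BJ)/def2-SVP, 23.5 kcal/mol at B3LYP/6-31G(d), 16.3 kcal/mol at ωB97X-D/def2-SVP, 19.6 kcal/mol at ωB97X-D/def2-TZVP and 18.2 kcal/mol at ωB97M-V/def2-TZVP. Three of these entries also come as a shift against the level that produced the geometries. For the first, in electronic energy in the gas phase, the change from B3LYP-D3(BJ)/def2-SVP to B3LYP/6-31G(d)//B3LYP-D3(BJ)/def2-SVP raises the barrier, counted from the separated molecules, by 10.0 kcal/mol. For the second, in electronic energy in the gas phase, the change from B3LYP-D3(BJ)/def2-SVP to ωB97X-D/def2-SVP//B3LYP-D3(BJ)/def2-SVP raises the barrier, counted from the separated molecules, by 2.8 kcal/mol. For the third, in electronic energy in the gas phase, the change from B3LYP-D3(BJ)/def2-SVP to ωB97X-D/def2-TZVP//B3LYP-D3(BJ)/def2-SVP raises the barrier, counted from the separated molecules, by 6.1 kcal/mol.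

Where does the step lead? The path ends at the ring `CS[C@H]1C=CC[C@@H](c2cccc(C#N)c2)O1`. The step has a -12.9 kcal/mol reaction energy between the minima at the two ends of the path, in electronic energy at B3LYP-D3(BJ)/def2-SVP in the gas phase. The path shows a -16.7 kcal/mol reaction energy between the minima at the two ends of the path, in electronic energy at ωB97M-V/def2-TZVP//B3LYP-D3(BJ)/def2-SVP in the gas phase.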